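`FC(F)(F)c1cccc(/[CH:7]=[CH:3]/[CH2:8][B:9](Cl)Cl)c1>>FC(F)(F)c1cccc([C@@H:7]([CH:3]=[CH2:8])[B:9](Cl)Cl)c1`

`C[Si](C)(C)/[CH:7]=[CH:3]/[CH2:8][B:9](Cl)Cl>>C[Si](C)(C)[C@H:7]([CH:3]=[CH2:8])[B:9](Cl)Cl`

The two reactions drawn here belong to one class: read from left to right, each is a 1,3-borotropic shift of an allylboron compound.

What stays the same in both reactions is the working part: a three-carbon chain of C7, C3 and C8, and a boron atom, B9, that carries two chlorines. In each starting molecule B9 sits on the methylene carbon C8, and a double bond joins C3 and C7. The B9-C7 bond forms and the B9-C8 bond breaks, so boron ends up on the opposite end of the chain. In the drawing, C3-C7 drops to a single bond and C8-C3 rises to a double bond.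

The one group that is changed sits on C7, an atom that gains a bond in this shift. In the 3-(trifluoromethyl)phenyl member, C7 carries a benzene ring, with a trifluoromethyl group at the meta position of that ring relative to C7. In the trimethylsilyl member, C7 carries a silicon atom with three methyl groups. The bond from C7 to this group is present on both sides of the arrow.

Each product has C7 bonded to one hydrogen, the changed group, B9 and C3, while C3 and C8 make up a terminal vinyl group. C7 is a stereocentre in both products, and each is drawn as one enantiomer.

The barriers are told at B3LYP-D3(BJ)/def2-SVP, in the gas phase, all of them; both kinds of energy rest on the geometries computed at B3LYP-D3(BJ)/def2-SVP, and the harmonic frequencies are computed there too; either member's barrier starts from the reactant at its lowest located minimum; which barrier is the lower is said only for gaps over 1.0 kcal/mol; to get the zero-point-corrected energy, the harmonic vibrations' zero-point energy is added to the electronic energy.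

In electronic energy the calculation gives 26.1 kcal/mol for the 3-(trifluoromethyl)phenyl member and 21.2 kcal/mol for the trimethylsilyl member; the gap is 4.9 kcal/mol, and the lower barrier is the trimethylsilyl member's.

The 3-(trifluoromethyl)phenyl member comes to a barrier of 25.7 kcal/mol in the zero-point-corrected energy, the trimethylsilyl member to one of 21.0 kcal/mol; the gap is 4.7 kcal/mol, and the lower barrier is the trimethylsilyl member's.

With the change of the kind of energy the 3-(trifluoromethyl)phenyl member's barrier moves by -0.4 kcal/mol and the trimethylsilyl member's by -0.2 kcal/mol; with its sign, as the trimethylsilyl member's barrier less the 3-(trifluoromethyl)phenyl member's, the gap reads -4.9 kcal/mol and then -4.7 kcal/mol: a move of 0.2 kcal/mol.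

With 90 pairs of 91 reactions of this class counted, the sizes of the moves have these medians: 0.7 kcal/mol for a barrier, 0.2 kcal/mol for a gap; for eight of ten gaps the move is 0.4 kcal/mol or less; of the 56 pairs whose gap is called in electronic energy, the order is kept in the zero-point-corrected energy by 54, turned round by none and too close to call for 2; this pair is one of those counted.

For a further pair of this class, the gap in electronic energy carries over to the zero-point-corrected energy as it is, within 0.4 kcal/mol in eight cases of ten; the barriers themselves move at least twice as far: 0.7 kcal/mol in the median against 0.2 kcal/mol; what is counted is how the change of the kind of energy carries through a pair, not the error of the harmonic treatment.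

Worked on this pair: a move of 0.2 kcal/mol, within the 0.4 kcal/mol that eight of ten keep; and the order stands: the lower barrier is the trimethylsilyl member's in electronic energy and in the zero-point-corrected energy.

How often such an estimate holds was counted on some computed cases of the class; for further cases it may hold less often.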